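Bonds to make and break in `C[N-:4][N+:2]#[C:6]C(F)(F)F.COC[C:8]#[CH:7]>>COC[c:8]1[c:6](C(F)(F)F)[n:2][n:4](C)[cH:7]1`: two to make, C6-C8 and N4-C7, and none to break outright. The step drawn here, read from left to right, is a 1,3-dipolar cycloaddition of a nitrile imine to an alkyne.

The nitrile imine is a chain of C6, N2 and N4. C6 is the carbon end: it carries the trifluoromethyl group and is joined to N2 by a triple bond as drawn. N2 in the middle bears the formal plus charge and carries no other group. N4 is the nitrogen end: it bears the formal minus charge and a methyl group, and is joined to N2 by a single bond as drawn. The alkyne has C8 and C7 joined by a triple bond. C7 is the terminal carbon and bears one hydrogen. C8 bears the methoxymethyl group, a methylene linked through oxygen to a methyl.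

The drawn orientation pairs the ends this way: C6 meets C8, the carbon with the substituent, and N4 meets C7, the carbon with the hydrogen. What is new in the product is a five-membered ring closed by C6-C8 and N4-C7, holding N4, N2, C6, C8 and C7. The formal charges of the nitrile imine are gone and the ring is neutral. C6-N2 and C8-C7, triple as drawn in the reactants, are now ring bonds. C6 bears the trifluoromethyl group, C8 the methoxymethyl group, C7 its hydrogen and N4 its methyl, and N2 stands bare in the ring.

Geometries from B3LYP-D3(BJ)/def2-SVP; on them electronic energies in the gas phase, barriers from the separated molecules. The barrier of this step: 2.4 kcal/mol at B3LYP-D3(BJ)/def2-SVP; 6.0 kcal/mol at B3LYP-D3(BJ)/def2-TZVP; the move, +3.6 kcal/mol. For that change the class's median is +2.5 kcal/mol over 103 steps computed alike; eight of ten lie between +2.0 kcal/mol and +3.6 kcal/mol; this step lies at the upper edge of that span. Add the class's median to a barrier at B3LYP-D3(BJ)/def2-SVP: in eight of ten or more of these steps the sum lay within 1.1 kcal/mol of the barrier at B3LYP-D3(BJ)/def2-TZVP; on a next step of the class allow for as much. For this step the sum is 4.9 kcal/mol and the barrier at B3LYP-D3(BJ)/def2-TZVP 6.0 kcal/mol: 1.1 kcal/mol apart, within the allowance.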